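Here is today's step: `C([N:4]=[O:1])[CH:7]([OH:2])[CH3:8]>>C([N:4]([OH:1])[CH3:8])[CH:7]=[O:2]`. What came to mind for someone who saw only these structures? The forecaster thought of a methyl group on the move, with a proton shifting in the same step.

Read the drawing with me. C7 carries the methyl carbon C8 and the hydroxyl oxygen O2, and a methylene carbon links C7 to N4, which is double-bonded to O1. Two bonds form, C8-N4 and O1-H2, and two break, C8-C7 and O2-H2. C7-O2 rises to a double bond, and N4-O1 drops to a single bond.

So what would such a shift cost? The forecaster reasoned that alkyl shifts of this kind are costly. It argued that a methyl group has no lone pair or pi system to support a bridged arrangement. It pictured C8 weakly bound to both partners at the saddle point, with both of those bonds stretched. The forecaster expected poor orbital overlap in the geometry of the shift. The proton transfer should be easy and should help to build the carbonyl at C7, but it could not remove the cost of the alkyl shift.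

How high, then? The forecaster expected a barrier in the range it linked with forbidden-type alkyl shifts.

And the shape of the saddle point? The forecaster reasoned that the step should release a limited amount of energy, since the carbon-oxygen double bond gained would outweigh the nitrogen-oxygen double bond lost. That driving force and the demanding bridged arrangement should give a central transition state, with the methyl placed almost symmetrically between C7 and N4. The forecaster expected H2 to be a good way across to O1 by then.

Now turn to the calculation, and begin with its convention. Barriers are counted from the minimum at the reactant end of the path; unless something else is named they are given in electronic energy, in the gas phase, at ωB97M-V/def2-TZVP//B3LYP-D3(BJ)/def2-SVP.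

What separates the two ends of the step? The calculation arrives at a -6.4 kcal/mol reaction energy in electronic energy between the minima at the two ends of the path at ωB97M-V/def2-TZVP//B3LYP-D3(BJ)/def2-SVP in the gas phase.

And how high is the pass between them? Keeping the structures of the saddle point and of the minima on both sides as B3LYP-D3(BJ)/def2-SVP gave them, the barrier in electronic energy above the minimum at the reactant end of the path in the gas phase is 58.4 kcal/mol at B3LYP-D3(BJ)/def2-SVP, 65.5 kcal/mol at M06-2X/def2-TZVP and 65.6 kcal/mol at ωB97M-V/def2-TZVP. The blind forecast of 62.0 kcal/mol for the barrier in electronic energy above the minimum at the reactant end of the path at ωB97M-V/def2-TZVP//B3LYP-D3(BJ)/def2-SVP in the gas phase was 3.6 kcal/mol too low.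

What about the new bond to nitrogen? The optimised structure has a C8-N4 distance of 2.07 Å at the transition state. The forecast of 2.05 Å for C8-N4 was 0.02 Å too short, which counts as a hit.

And the new bond to the proton? Here you find an O1-H2 distance of 1.71 Å. The forecast of 1.25 Å for O1-H2 was 0.46 Å too short.

The two bonds that break complete the geometry. For the carbon-carbon bond you read a C8-C7 distance of 1.53 Å at the reactant end of the path and then a C8-C7 distance of 2.24 Å at the transition state. The hydroxyl bond comes with an O2-H2 distance of 0.97 Å at the reactant end of the path and then an O2-H2 distance of 1.01 Å at the transition state.

Now a word on the measures used. The charges are IAO charges and the bond orders are of Wiberg's kind, in the IAO basis, at B3LYP-D3(BJ)/def2-SVP.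

Charges on the two oxygens belong here. On the hydroxyl side you find a charge of -0.55 e on O2 at the reactant end of the path and then a charge of -0.43 e on O2 at the transition state. On the receiving side you find a charge of -0.24 e on O1 at the reactant end of the path and then a charge of -0.37 e on O1 at the transition state.

Compare the two bonds that form: the bond order of O1-H2 at the transition state, 0.14, is smaller than that of C8-N4, 0.45. Then compare the two that break: the bond order of C8-C7 at the transition state, 0.36, is smaller than that of O2-H2, 0.72.

How far has each bond come? C8-N4 has covered 44% of the way to its product bond order at the transition state, and C8-C7 has covered 64% of the way to its product bond order. For the two bonds to the proton, O1-H2 has covered 13% of the way to its product bond order, and O2-H2 has covered 14% of the way to its product bond order. Along the path O1-H2 and O2-H2 change together.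

And the average? The four forming and breaking bonds have made 34% of their change in bond order on average at the transition state. The blind forecast that the transition state would be central does not hold: this is an early transition state.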